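Which bonds change in this step, how high is its barrier, and what should I allow for on a next step of the same class?

Let us take it patiently, starting with the groups around the reacting atoms in `CS[C:8](=[S:1])[O:2][C:7](C)(CC#N)[CH3:4]>>CS[C:8]([SH:1])=[O:2].C[C:7](CC#N)=[CH2:4]`. C7 carries a methyl group and a cyanomethyl group besides O2 and C4, and C4 is a methyl carbon that holds H4. On the other side of O2 stands C8, which carries a methylsulfanyl group and the doubly bonded sulfur S1.

As drawn, from left to right, this step is a Chugaev elimination.

One molecule goes in and two come out. H4-C4 breaks and H4-S1 forms, which carries H4 from carbon to sulfur. C7-O2 breaks as well, and that cut separates the two products. At the saddle point the reacting atoms form a ring of six atoms: H4, S1, C8, O2, C7 and C4. In one product, O2-C8 rises to a double bond, C8-S1 drops to a single bond, and S1 now bears the former H4. In the other, C4-C7 rises to a double bond, with C4 as a methylene end.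

The geometries come from B3LYP-D3(BJ)/def2-SVP; the barriers, electronic energies in the gas phase, count from the reactant at its lowest located minimum. -1.7 kcal/mol: by so much this step's barrier moves from M06-2X/def2-TZVP, 40.6 kcal/mol, to ωB97M-V/def2-TZVP, 38.9 kcal/mol. The moves of 224 steps computed alike in its class have the median -1.6 kcal/mol; between -2.0 kcal/mol and -1.1 kcal/mol fall eight of ten moves: this step lies inside that span. The barrier at ωB97M-V/def2-TZVP of a next step computed alike is estimated by its barrier at M06-2X/def2-TZVP with the class's median added, give or take 0.5 kcal/mol: in eight of ten cases or more a counted step stayed within the allowance. Before anything is added, this step's two barriers stand 1.7 kcal/mol apart; the median puts the sum at 39.0 kcal/mol, a distance of 0.1 kcal/mol: within the allowance. The 224 steps counted do not include this step.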